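Four dienes, one dienophile: notes to self, starting with what sits where. The trifluoromethyl case serves as the drawing: `FC(F)(F)[C:6]([CH:8]=[CH2:3])=[CH2:1].C/[CH:7]=[CH:4]/C=O>>C[C@@H:7]1[CH2:1][C:6](C(F)(F)F)=[CH:8][CH2:3][C@H:4]1C=O`. The diene is `FC(F)(F)[C:6]([CH:8]=[CH2:3])=[CH2:1]`. Its chain runs C1, C6, C8, C3. C1 and C3 are the two methylene carbons, and C6 and C8 are the inner carbons. C8 carries one hydrogen and no group. The trifluoromethyl group stands on C6, which is bonded to C1 and to C8, and C8 is bonded to C3. The dienophile is `C/[CH:7]=[CH:4]/C=O`: C7 bears the methyl group and C4 bears the formyl group.

Two bonds form, C3-C4 and C1-C7, and the reacting atoms make a ring of six atoms at the transition state. Reading the drawn product, C8-C6 rises to a double bond, C3-C8 drops to a single bond, C6-C1 drops to a single bond, and C4-C7 drops to a single bond. The group stays on C6, a ring carbon of the new double bond in the product.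

All of this carries over to the other three members, with one swap on C6: `[CH2:3]=[CH:8][C:6](=[CH2:1])Br`, `[CH2:3]=[CH:8][C:6](=[CH2:1])Cl` and `[CH2:3]=[CH:8][C:6](=[CH2:1])OC`. The dienophile stays the same throughout. As drawn, the members sort by the atom bonded to C6. In the bromo and chloro members it is a halogen atom. In the methoxy member it is an oxygen that carries a methyl group. In the trifluoromethyl member it is a carbon that carries three fluorines.

Open questions for later me. How high is each barrier? Which other quantity changes from member to member along with it: the reaction energy, how far the new bonds have come, the charge on one of the reacting carbons?

Convention for the energies: unless the sentence names something else, read every energy as electronic energy at ωB97M-V/def2-TZVP on geometries from B3LYP-D3(BJ)/def2-SVP in the gas phase and every barrier as measured from the separated molecules. Each member's transition state is the endo one; the exo paths are not compared here. From the calculation, in rising order of the barrier in electronic energy above the separated molecules at ωB97M-V/def2-TZVP//B3LYP-D3(BJ)/def2-SVP in the gas phase: the methoxy member, 17.4 kcal/mol, and the trifluoromethyl member, 17.8 kcal/mol, about the same; the bromo member, 19.5 kcal/mol, and the chloro member, 19.6 kcal/mol, about the same. In the calculation the series spans a range of 2.2 kcal/mol between the lowest and the highest value of the barrier in electronic energy above the separated molecules at ωB97M-V/def2-TZVP//B3LYP-D3(BJ)/def2-SVP in the gas phase in the series.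

Now the reaction energies for the same four pairs of molecules. Computed, and again sorted, in rising order of the reaction energy in electronic energy between the separate, relaxed molecules of the two sides at ωB97M-V/def2-TZVP//B3LYP-D3(BJ)/def2-SVP in the gas phase: the trifluoromethyl member, -45.3 kcal/mol; the bromo member, -44.0 kcal/mol, and the chloro member, -43.9 kcal/mol, about the same; the methoxy member, -41.9 kcal/mol. Does the reaction energy go along with the barrier here?

Among the four members, in two of the four pairs that differ in both, the lower barrier in electronic energy above the separated molecules at ωB97M-V/def2-TZVP//B3LYP-D3(BJ)/def2-SVP in the gas phase goes with the lower reaction energy between the separate, relaxed molecules of the two sides, in the other two with the higher: the two do not go one way together.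

Next, the atoms and bonds at the transition state. Convention for these: the bond orders are of Wiberg's kind, in the IAO basis and the charges are IAO charges, at B3LYP-D3(BJ)/def2-SVP.

How far have the two new bonds come? The transition state is early in all four members. Taking the methoxy case on its own, on average the two forming bonds stand at 31% of their change in bond order at the transition state of the methoxy member. For the remaining three: on average the two forming bonds stand at 35% of their change in bond order at the transition state of the trifluoromethyl member; on average the two forming bonds stand at 35% of their change in bond order at the transition state of the chloro member; on average the two forming bonds stand at 35% of their change in bond order at the transition state of the bromo member.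

How evenly do the two new bonds change? In rising order of the synchronicity at the transition state: the methoxy member, 0.46; the chloro member, 0.68, and the trifluoromethyl member, 0.68, and the bromo member, 0.69, about the same.

Of the two new bonds, which has come further? At the transition state of the trifluoromethyl member, C1-C7 is further along than C3-C4, and at the transition state of the bromo member, C1-C7 is further along than C3-C4. The same question for the last two members: C1-C7 is further along than C3-C4 at the transition state of the chloro member, and at the transition state of the methoxy member, C1-C7 is further along than C3-C4.

Now charges, one atom at a time, starting at C4, the carbon with the formyl group. In rising order of the charge on C4 at the transition state: the methoxy member, -0.24 e; the bromo member, -0.20 e, and the chloro member, -0.20 e, and the trifluoromethyl member, -0.18 e, about the same.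

Then C1, the methylene carbon bonded to C6. The optimised structures have C1 with a charge of -0.24 e at the transition state of the trifluoromethyl member, C1 with a charge of -0.26 e at the transition state of the bromo member and C1 with a charge of -0.27 e at the transition state of the chloro member. The methoxy case has C1 with a charge of -0.30 e at the transition state of the methoxy member. Does the charge on C1 at the transition state go along with the barrier here?

Among the four members, in two of the three pairs that differ in both, the lower barrier in electronic energy above the separated molecules at ωB97M-V/def2-TZVP//B3LYP-D3(BJ)/def2-SVP in the gas phase goes with the more negative charge on C1 at the transition state, in the other one with the less negative: the two do not go one way together; in one further pair the barrier differs though that charge does not.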